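The forecaster saw the drawn structures, the bonds that change, the level, the medium and the question; it saw no number from the calculation. The step as drawn is `CC(=O)[C@@]1(C)C[C@H:6]2[C:4](=O)[O:9][C@@H:8]1[CH:1]=[CH:2]2>>O=[C:4]=[O:9].CC(=O)[C@@]1(C)C[CH:6]=[CH:2][CH:1]=[CH:8]1`. The step drawn here, read from left to right, is a retro-Diels-Alder loss of carbon dioxide from the bicyclic adduct of a 2-pyrone and an alkene.

Read the labelled reactant from the carbonyl carbon. C4 carries a carbonyl oxygen and is joined to C6 and to the ring oxygen O9, and O9 is joined to C8. C6 and C8 are the two bridgehead carbons of the bicycle. Three bridges link them: the lactone bridge through C4 and O9, the alkene bridge through C2 and C1, and a two-carbon bridge. That third bridge consists of a methylene group on C6 and a quaternary carbon on C8, and the quaternary carbon bears an acetyl group and a methyl group. Two bonds break as drawn: C6-C4 and C8-O9. These two breaks free the lactone bridge as carbon dioxide, in which O9-C4 rises to a double bond. In the ring that remains, C6-C2 rises to a double bond, C1-C8 rises to a double bond and C2-C1 drops to a single bond. The acetyl and methyl groups stay on the quaternary carbon, and the methylene group stays in the ring.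

The forecaster reasoned that six electrons would move in one cyclic array. It thought both bonds would be partly broken at the transition state. The forecaster reasoned that heterolytic character would develop easily in the polar bond C8-O9. It expected C6-C4 to be less polarizable. Both bonds should sit clearly beyond normal single-bond lengths at the transition state and should stop short of separated fragments. The forecaster argued that very stable carbon dioxide would pull the transition state toward the reactant side. It reasoned that the need to stretch two bonds at once would keep it from being really early. The forecaster concluded that the transition state would be central. The forecaster assumed that the acetyl group would offer no direct conjugative help to the breaking bonds. It concluded that the barrier would receive no lowering from that group.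

The first question is the geometry of the saddle point. The calculation finds a structure with a single imaginary frequency of 488i cm-1. The carbon-carbon bond of the bridge appears with C6-C4 measuring 1.53 Å at the reactant end of the path, and the saddle point has C6-C4 measuring 1.77 Å at the transition state. The forecast of 2.20 Å for C6-C4 was 0.43 Å too long. The optimised structures of the carbon-oxygen bond show C8-O9 measuring 1.45 Å at the reactant end of the path and C8-O9 measuring 2.21 Å at the transition state. The forecast of 2.05 Å for C8-O9 was 0.16 Å too short.

Bond orders give a second measure of the same two bonds. Bond orders are Wiberg bond orders in the IAO basis and charges are IAO charges, at B3LYP-D3(BJ)/def2-SVP. The saddle point has a bond order of 0.61 for C6-C4 at the transition state and a bond order of 0.26 for C8-O9. Around the ring it shows a bond order of 1.26 for C6-C2, a bond order of 1.44 for C1-C8 and a bond order of 1.45 for C2-C1. In the bridge there is a bond order of 1.48 for O9-C4.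

How far has each breaking bond come? C6-C4 has covered 35% of the way to its product bond order, and C8-O9 has covered 71% of the way to its product bond order. The two breaking bonds have made 53% of their change in bond order on average. The blind forecast that the transition state would be central holds: the transition state is central.

The remaining question is the energy of the step. Unless something else is named, an energy here is an electronic energy at ωB97M-V/def2-TZVP on geometries from B3LYP-D3(BJ)/def2-SVP in the gas phase and a barrier is counted from the minimum at the reactant end of the path. For the step as a whole, the calculation gives a -7.2 kcal/mol reaction energy in electronic energy between the minima at the two ends of the path at ωB97M-V/def2-TZVP//B3LYP-D3(BJ)/def2-SVP in the gas phase. The climb to the saddle point comes out as a 38.4 kcal/mol barrier in electronic energy above the minimum at the reactant end of the path at ωB97M-V/def2-TZVP//B3LYP-D3(BJ)/def2-SVP in the gas phase. The blind forecast of 31.0 kcal/mol for the barrier in electronic energy above the minimum at the reactant end of the path at ωB97M-V/def2-TZVP//B3LYP-D3(BJ)/def2-SVP in the gas phase was 7.4 kcal/mol too low.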